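You have two bonds to watch in `CC(C)/[N:7]=[CH:8]/[CH:9]=[CH:1]\[O:2][SiH:3](C)C>>CC(C)[N:7](/[CH:8]=[CH:9]\[CH:1]=[O:2])[SiH:3](C)C`: N7-Si3 has to be made, and O2-Si3 has to be broken. As drawn, from left to right, this step is a 1,5-shift of a silyl group from oxygen to nitrogen. What do you see in the reactant? An open chain runs N7, C8, C9, C1, O2, and C8, C9 and C1 each carry one hydrogen. N7 bears an isopropyl group and is double-bonded to C8; C9 is double-bonded to C1; O2 is singly bonded to C1 and to Si3. And the silicon? Si3 carries one hydrogen and two methyl groups, and you find it on O2, with N7 at the other end of the chain. What has to happen along the chain when the silyl group changes ends? N7-C8 drops to a single bond, C8-C9 rises to a double bond, C9-C1 drops to a single bond, and C1-O2 rises to a double bond. What is new in the product? N7 now bears Si3, the isopropyl group and C8 through three single bonds, and C1 is an aldehyde carbon with O2 as its carbonyl oxygen. Electronic energies in the gas phase, barriers from the reactant at its lowest located minimum; both levels on geometries from B3LYP-D3(BJ)/def2-SVP. 9.4 kcal/mol at B3LYP/def2-SVP, 3.0 kcal/mol at B3LYP-D3(BJ)/def2-SVP: this step's barrier moves by -6.4 kcal/mol between the two. Of its class 38 steps are computed alike: for them that move has a median of -1.7 kcal/mol, and eight of ten lie between -4.1 kcal/mol and -1.0 kcal/mol: this step lies under the lower end of that span. The median move of the class, -1.7 kcal/mol, falls short of the allowance in size, so the allowance weighs more; for a next step of this class computed alike, add the class's median to its barrier at B3LYP/def2-SVP and allow 2.4 kcal/mol either way for the barrier at B3LYP-D3(BJ)/def2-SVP: in the class itself that held for eight of ten or more of the steps. Left as it stands, this step's 9.4 kcal/mol at B3LYP/def2-SVP lies 6.4 kcal/mol from its barrier at B3LYP-D3(BJ)/def2-SVP; counting the median in, the sum is 7.7 kcal/mol, the distance 4.7 kcal/mol: outside the allowance. The 38 steps counted do not include this step.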